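In `[C@@H]1(CO)[C@H]([C@H](O)[C@@H](O)[C@H](Oc2c([c:6]c(cc2OC)OC[CH:8]=[CH2:1])OC)O1)O>>O1c2[c:6](c(c(c(c2)OC)O[C@H]2[C@H](O)[C@H]([C@H](O)[C@@H](CO)O2)O)OC)[C@H:8](C1)[CH2:1]`, the bonds that have to change are C8-C6 and C1-C8. In kind, the step is an attack of an aryl radical on an allyl group that closes a five-membered ring. In the reactant C6 is the radical carbon of the aromatic ring, and C1-C8 is the double bond of the allyl group, with C1 as its methylene end. C8-C6 forms, C1-C8 becomes single, and no bond breaks as drawn. The ether oxygen and the methylene next to it link C8 to the ring carbon beside C6, so C8-C6 closes a ring. The other neighbour of C6 carries a methoxy group, and the sugar sits on its oxygen at the ring carbon beyond that group. In the product C1 is a methylene end on C8 and bears the unpaired electron.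

What length does C8-C6 have at the saddle point, and how far has C1-C8 stretched there? How large is the barrier, and where does the step end?

For the alkene, the calculation shows a C1-C8 length of 1.32 Å at the path's start. In the computed geometry the new bond appears as C8-C6 measuring 2.27 Å at the transition state, beside C1-C8 at 1.35 Å at the transition state. The ring-closed structure has C8-C6 measuring 1.51 Å at the product end, together with C1-C8 of length 1.48 Å at the path's end.

Both geometries and energies were obtained with OrbMol v2, which is a neural network potential. For the energies, numbers mean gas-phase electronic energy, counted from the minimum on the reactant side. The calculation returns a barrier of 3.2 kcal/mol. The step comes out with a reaction energy of -34.8 kcal/mol, between the minima at either end. The path was traced from a single starting conformer. The potential imitates ωB97M-V in def2-TZVPD.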